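`C[C@H:4]([CH2:6]C#N)[N+:1](C)(C)[O-:5]`

I have to make H6-O5 and break H6-C6 and C4-N1. C6-C4 rises to a double bond. That is the whole list, so I read the reactant against it. In `C[C@H:4]([CH2:6]C#N)[N+:1](C)(C)[O-:5]`, N1 carries the formal plus charge and two methyl groups, and O5 carries the formal minus charge. C4 bears N1 and a methyl group. C6 bears H6 and the cyano group. The hydrogen leaves carbon and ends up on oxygen, and nitrogen leaves C4 with O5 still attached. I write the two products down: `C/[CH:4]=[CH:6]/C#N` holds the new double bond, and `C[N:1](C)[OH:5]` holds N1, O5 and H6.

Now the calculation. The saddle point and the minima on both sides were optimised at B3LYP-D3(BJ)/def2-SVP. Every other level is a single point on those structures. So I have three questions. What does each other level do to the barrier? How high is the barrier at each level? What does the reaction energy come to at each level? I fix the convention here. Barriers are counted from the reactant at its lowest located minimum; unless something else is named they are given in electronic energy, in the gas phase, at B3LYP-D3(BJ)/def2-SVP.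

I take the shifts ahead of the barriers, and I start with the level that keeps the basis set of the geometry's own level. Set against B3LYP-D3(BJ)/def2-SVP, B3LYP/def2-SVP//B3LYP-D3(BJ)/def2-SVP moves the barrier, counted from the reactant at its lowest located minimum, by 0.7 kcal/mol, which counts as about the same, both in electronic energy in the gas phase. Next I change the basis set alone, and I do that twice. Set against B3LYP-D3(BJ)/def2-SVP, B3LYP-D3(BJ)/6-31G(d)//B3LYP-D3(BJ)/def2-SVP raises the barrier, counted from the reactant at its lowest located minimum, by 3.6 kcal/mol, both in electronic energy in the gas phase. Set against B3LYP-D3(BJ)/def2-SVP, B3LYP-D3(BJ)/def2-TZVP//B3LYP-D3(BJ)/def2-SVP raises the barrier, counted from the reactant at its lowest located minimum, by 2.9 kcal/mol, both in electronic energy in the gas phase. I stay on that last basis set and change the functional. Set against B3LYP-D3(BJ)/def2-SVP, PBE0-D3(BJ)/def2-TZVP//B3LYP-D3(BJ)/def2-SVP raises the barrier, counted from the reactant at its lowest located minimum, by 1.9 kcal/mol, both in electronic energy in the gas phase. The final level differs in both functional and basis set. Set against B3LYP-D3(BJ)/def2-SVP, ωB97X-D/6-311+G(d,p)//B3LYP-D3(BJ)/def2-SVP raises the barrier, counted from the reactant at its lowest located minimum, by 4.8 kcal/mol, both in electronic energy in the gas phase.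

With the shifts settled, I write down the barriers in the same order, opening with the geometry's own level. Keeping the structures of the saddle point and of the minima on both sides as B3LYP-D3(BJ)/def2-SVP gave them, the barrier in electronic energy above the reactant at its lowest located minimum in the gas phase is 12.3 kcal/mol at B3LYP-D3(BJ)/def2-SVP, 11.6 kcal/mol at B3LYP/def2-SVP, 15.9 kcal/mol at B3LYP-D3(BJ)/6-31G(d), 15.2 kcal/mol at B3LYP-D3(BJ)/def2-TZVP, 14.2 kcal/mol at PBE0-D3(BJ)/def2-TZVP and 17.1 kcal/mol at ωB97X-D/6-311+G(d,p).

That leaves the other end of the step, the two products as separate molecules set against the reactant. I open again with the level of the geometry, where the calculation has a reaction energy in electronic energy between the separate, relaxed molecules of the two sides at B3LYP-D3(BJ)/def2-SVP in the gas phase that comes to 4.2 kcal/mol. The level that keeps its basis set brings a reaction energy in electronic energy between the separate, relaxed molecules of the two sides at B3LYP/def2-SVP//B3LYP-D3(BJ)/def2-SVP in the gas phase that comes to -4.5 kcal/mol. The two changes of basis set come next. One brings a reaction energy in electronic energy between the separate, relaxed molecules of the two sides at B3LYP-D3(BJ)/6-31G(d)//B3LYP-D3(BJ)/def2-SVP in the gas phase that comes to 7.3 kcal/mol. The other brings a reaction energy in electronic energy between the separate, relaxed molecules of the two sides at B3LYP-D3(BJ)/def2-TZVP//B3LYP-D3(BJ)/def2-SVP in the gas phase that comes to 1.7 kcal/mol. Then I change the functional on that basis set and note a reaction energy in electronic energy between the separate, relaxed molecules of the two sides at PBE0-D3(BJ)/def2-TZVP//B3LYP-D3(BJ)/def2-SVP in the gas phase that comes to 6.6 kcal/mol. I close the list with a reaction energy in electronic energy between the separate, relaxed molecules of the two sides at ωB97X-D/6-311+G(d,p)//B3LYP-D3(BJ)/def2-SVP in the gas phase that comes to 5.9 kcal/mol.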